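For the step `Cl[C:7]1=[CH:6]C[CH:2]=[CH:9]1.CC/[CH:5]=[N:3]/C>>CC[C@H:5]1[C@@H:2]2C[C@@H:6]([C:7](Cl)=[CH:9]2)[N:3]1C`, how high is the barrier, and how far does that number differ from level to level?

A chlorine sits on C7, next to the reacting carbon C6, and a methylene carbon links C6 to the other reacting carbon, C2. Both C6 and C2 carry one hydrogen, as does C9, the neighbour of C2. On the other partner, C5 carries the ethyl group and N3 the methyl group. The step drawn here, read from left to right, is a hetero-Diels-Alder reaction of a diene with a heterodienophile.

Two bonds form, C2-C5 and C6-N3. In the same step C5-N3 drops to a single bond, C7-C6 drops to a single bond, C2-C9 drops to a single bond, and C9-C7 rises to a double bond. At the saddle point the reacting atoms form a ring of six atoms, and its shape is endo, with ethyl as the reference group. The saddle point and the minima on both sides were optimised at B3LYP-D3(BJ)/def2-SVP, and every other level here is a single point on those geometries.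

What barrier does each level give for this saddle point? What reaction energy goes with it? By how much does each single point differ from the level of the optimisation?

The setting, unless another is named: electronic energy, B3LYP-D3(BJ)/def2-SVP, the gas phase, with a barrier measured from the separated molecules. The optimisation level itself gives a barrier of 23.2 kcal/mol at B3LYP-D3(BJ)/def2-SVP in the gas phase, in electronic energy, above the separated molecules. The first single point brings a barrier of 33.5 kcal/mol at B3LYP/def2-SVP//B3LYP-D3(BJ)/def2-SVP in the gas phase, in electronic energy, above the separated molecules. Next stands a barrier of 25.9 kcal/mol at M06-2X/6-311+G(d,p)//B3LYP-D3(BJ)/def2-SVP in the gas phase, in electronic energy, above the separated molecules. One basis set after the other, the next two entries are a barrier of 26.4 kcal/mol at ωB97X-D/def2-SVP//B3LYP-D3(BJ)/def2-SVP in the gas phase, in electronic energy, above the separated molecules and a barrier of 28.0 kcal/mol at ωB97X-D/6-311+G(d,p)//B3LYP-D3(BJ)/def2-SVP in the gas phase, in electronic energy, above the separated molecules. The series closes with a barrier of 27.8 kcal/mol at ωB97M-V/def2-TZVP//B3LYP-D3(BJ)/def2-SVP in the gas phase, in electronic energy, above the separated molecules.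

Now the reaction energies, in the same sequence. For the step as drawn, the calculation starts from a reaction energy of -15.0 kcal/mol at B3LYP-D3(BJ)/def2-SVP in the gas phase, in electronic energy, between the separate, relaxed molecules of the two sides. The first single point brings a reaction energy of -4.2 kcal/mol at B3LYP/def2-SVP//B3LYP-D3(BJ)/def2-SVP in the gas phase, in electronic energy, between the separate, relaxed molecules of the two sides. Next stands a reaction energy of -16.4 kcal/mol at M06-2X/6-311+G(d,p)//B3LYP-D3(BJ)/def2-SVP in the gas phase, in electronic energy, between the separate, relaxed molecules of the two sides. The following pair consists of a reaction energy of -21.5 kcal/mol at ωB97X-D/def2-SVP//B3LYP-D3(BJ)/def2-SVP in the gas phase, in electronic energy, between the separate, relaxed molecules of the two sides and a reaction energy of -16.7 kcal/mol at ωB97X-D/6-311+G(d,p)//B3LYP-D3(BJ)/def2-SVP in the gas phase, in electronic energy, between the separate, relaxed molecules of the two sides. The series closes with a reaction energy of -15.8 kcal/mol at ωB97M-V/def2-TZVP//B3LYP-D3(BJ)/def2-SVP in the gas phase, in electronic energy, between the separate, relaxed molecules of the two sides.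

That leaves the shifts of the barrier, level by level. Beginning with the first single point, set against B3LYP-D3(BJ)/def2-SVP, B3LYP/def2-SVP//B3LYP-D3(BJ)/def2-SVP raises the barrier, counted from the separated molecules, by 10.3 kcal/mol; both barriers are in electronic energy in the gas phase. For the second, set against B3LYP-D3(BJ)/def2-SVP, M06-2X/6-311+G(d,p)//B3LYP-D3(BJ)/def2-SVP raises the barrier, counted from the separated molecules, by 2.7 kcal/mol; both barriers are in electronic energy in the gas phase. Turning to the pair of basis sets, set against B3LYP-D3(BJ)/def2-SVP, ωB97X-D/def2-SVP//B3LYP-D3(BJ)/def2-SVP raises the barrier, counted from the separated molecules, by 3.2 kcal/mol; both barriers are in electronic energy in the gas phase. With the second basis set of that pair, set against B3LYP-D3(BJ)/def2-SVP, ωB97X-D/6-311+G(d,p)//B3LYP-D3(BJ)/def2-SVP raises the barrier, counted from the separated molecules, by 4.8 kcal/mol; both barriers are in electronic energy in the gas phase. For the final single point, set against B3LYP-D3(BJ)/def2-SVP, ωB97M-V/def2-TZVP//B3LYP-D3(BJ)/def2-SVP raises the barrier, counted from the separated molecules, by 4.6 kcal/mol; both barriers are in electronic energy in the gas phase.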